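`[H]/N=[C:2](\C)[C@H:9](C)[C:6](=O)[OH:3]`

C9 bears a methyl group and one hydrogen and stands between the imine carbon C2 and the carboxyl carbon C6, with a stereocentre at C9 as drawn: `[H]/N=[C:2](\C)[C@H:9](C)[C:6](=O)[OH:3]>>C[CH:9]=[C:6]=O.[H]/N=[C:2](\C)[OH:3]`. The bonds that change in this step: a carbon-oxygen bond forms, a carbon-carbon bond breaks, a carbon-oxygen bond breaks and a carbon-carbon single bond becomes a double bond; the members of its class, steps that start from one molecule, drawn from two public data sets and recomputed here, share this pattern. Of a structure only the changing bonds, and which of them have an atom in common, decide on membership; 10 non-hydrogen atoms is the largest member's size. The reactant is a single molecule, a carboxylic acid with an imine group on the carbon next to its alpha carbon C9. C2 carries a methyl group and the imine nitrogen, which bears a hydrogen. C6 carries the carbonyl oxygen and the hydroxyl oxygen O3. At the saddle point the reacting atoms C2, C9, C6 and O3 form a ring of four atoms. C2-O3 is the new bond, joining the hydroxyl oxygen to the imine carbon. C9-C2 breaks, C6-O3 breaks, and C9-C6 rises to a double bond. The products are two molecules. One is methylketene, in which C6 bears two double bonds, one to C9 and one to its oxygen. The other is an imidic acid, in which C2 now bears the hydroxyl group in the position that C9 held. In this class one molecule passes through the saddle point; level, geometries and harmonic frequencies: B3LYP-D3(BJ)/def2-SVP, gas phase; both barriers count from the minimum at the reactant end of the path. The energy that vibrations keep at absolute zero, the zero-point energy, differs between starting point and saddle point: that difference is added to the electronic barrier. -4.1 kcal/mol: that is the correction of this step, whose barrier is 88.4 kcal/mol in electronic energy and 84.3 kcal/mol with zero-point energy. 325 of this class's steps give a median correction of -3.1 kcal/mol; their middle four fifths span -4.3 kcal/mol to -2.0 kcal/mol; the step told here lies inside that range. The rule to carry over: electronic barrier less 3.1 kcal/mol gives the barrier with zero-point energy, within 1.2 kcal/mol for at least four in five counted steps. Here: 88.4 kcal/mol less 3.1 kcal/mol leaves 85.3 kcal/mol, against 84.3 kcal/mol computed: 1.0 kcal/mol apart, inside the margin.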